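`COC(=O)C[N+:5](=[CH2:4])[O-:1].c1cc(C[C:6]#[CH:8])co1`

One position varies in this series: the group on the methylene carbon next to the alkyne carbon C6. Four groups are tried there: 3-furyl in `C#CCc1ccoc1`, oxazol-2-yl in `C#CCc1ncco1`, methoxycarbonyloxy in `C#CCOC(=O)OC` and ethoxy in `C#CCOCC`. Each of these terminal alkynes meets the same partner, the nitrone `C=[N+]([O-])CC(=O)OC`.

What do the four members share? The 3-furyl member stands for all of them as drawn: `COC(=O)C[N+:5](=[CH2:4])[O-:1].c1cc(C[C:6]#[CH:8])co1>>COC(=O)C[N:5]1[CH2:4][CH:8]=[C:6](Cc2ccoc2)[O:1]1`. Two bonds form, C4-C8 and O1-C6, and the reacting atoms C4, N5, O1, C6 and C8 form a ring of five atoms at the transition state. The terminal carbon C8 bonds to the methylene end C4 of the nitrone, and the oxygen O1 bonds to the inner alkyne carbon C6, which carries the varied side chain. C4-N5 drops to a single bond, and the triple bond C8-C6 drops to a double bond.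

Where does the difference sit? In every member the varied group stands on the methylene carbon attached to C6, so it is bonded to none of the five reacting atoms. The four fall into two pairs by the atom that meets that methylene carbon. In the 3-furyl and oxazol-2-yl members it is a carbon of a five-membered ring that holds an oxygen; the oxazol-2-yl ring also holds a nitrogen, and its attachment carbon lies between that nitrogen and the ring oxygen. In the methoxycarbonyloxy and ethoxy members it is an oxygen, which carries a carbonyl carbon in the first case and an ethyl group in the second.

How high is the barrier for each group? The level is ωB97M-V/def2-TZVP//B3LYP-D3(BJ)/def2-SVP in the gas phase, the energies are given in electronic energy and a barrier is counted from the separated molecules, unless something else is named. On that footing, in rising order of the barrier in electronic energy above the separated molecules at ωB97M-V/def2-TZVP//B3LYP-D3(BJ)/def2-SVP in the gas phase: the methoxycarbonyloxy member, 5.4 kcal/mol; the 3-furyl member, 8.3 kcal/mol, and the oxazol-2-yl member, 9.1 kcal/mol, about the same; the ethoxy member, 10.2 kcal/mol. Across the four members the calculation finds a range of 4.8 kcal/mol between the lowest and the highest value of the barrier in electronic energy above the separated molecules at ωB97M-V/def2-TZVP//B3LYP-D3(BJ)/def2-SVP in the gas phase in the series.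

Which other quantity changes from member to member along with the barrier? The reaction energy comes next. In rising order of the reaction energy in electronic energy between the separate, relaxed molecules of the two sides at ωB97M-V/def2-TZVP//B3LYP-D3(BJ)/def2-SVP in the gas phase: the methoxycarbonyloxy member, -57.5 kcal/mol, and the oxazol-2-yl member, -57.1 kcal/mol, and the 3-furyl member, -56.8 kcal/mol, about the same; the ethoxy member, -55.1 kcal/mol.

How far have the two new bonds come at the transition state? The charges are IAO charges and the bond orders are of Wiberg's kind, in the IAO basis, at B3LYP-D3(BJ)/def2-SVP. In the calculation, the transition state is early in all four members. On average the two forming bonds stand at 30% of their change in bond order at the transition state of the 3-furyl member, and on average the two forming bonds stand at 30% of their change in bond order at the transition state of the oxazol-2-yl member. On average the two forming bonds stand at 30% of their change in bond order at the transition state of the methoxycarbonyloxy member, and on average the two forming bonds stand at 29% of their change in bond order at the transition state of the ethoxy member.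

How evenly do the two bonds change? The two ring groups come with a synchronicity of 0.83 at the transition state of the 3-furyl member and a synchronicity of 0.86 at the transition state of the oxazol-2-yl member. The two groups joined through oxygen come with a synchronicity of 0.83 at the transition state of the methoxycarbonyloxy member and a synchronicity of 0.85 at the transition state of the ethoxy member.

What does the distance between the two carbons look like at the saddle point? The optimised structures of the ring-bearing pair have C4-C8 measuring 2.15 Å at the transition state of the 3-furyl member and C4-C8 measuring 2.17 Å at the transition state of the oxazol-2-yl member. Those of the pair joined through oxygen have C4-C8 measuring 2.16 Å at the transition state of the methoxycarbonyloxy member and C4-C8 measuring 2.18 Å at the transition state of the ethoxy member.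

Last comes the charge on the nitrone oxygen, the atom that bonds to C6. The ring-bearing pair carries -0.47 e on O1 at the transition state of the 3-furyl member and -0.46 e on O1 at the transition state of the oxazol-2-yl member. The pair joined through oxygen carries -0.44 e on O1 at the transition state of the methoxycarbonyloxy member and -0.45 e on O1 at the transition state of the ethoxy member.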